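Look at `Br/[CH:7]=[CH:4]/[CH:1]=[CH2:3].C[N:8]=[O:6]>>C[N:8]1[C@H:7](Br)[CH:4]=[CH:1][CH2:3][O:6]1` and you find a bromine atom on C7 and a methyl group on N8. The step drawn here, read from left to right, is a hetero-Diels-Alder reaction of a diene with a heterodienophile. What is on the left? The diene `[CH2:3]=[CH:1]/[CH:4]=[CH:7]/Br` is an open chain of four carbons, with double bonds at C7-C4 and C1-C3, the bromine at one end and a methylene end at C3. The heterodienophile `C[N:8]=[O:6]` has its methyl group on N8, and N8 is double-bonded to O6. What is on the right? You have `C[N:8]1[O:6][CH2:3][CH:1]=[CH:4][C@H:7]1Br`, a ring of six atoms in which N8 is bonded to O6 and to C7. Which bonds are new? C7-N8 and C3-O6 form. And what is gone? Three double bonds: C7-C4, C1-C3 and N8-O6 each drop to a single bond, while C4-C1 rises to a double bond. In the ring, C7 carries bromine and hydrogen and is drawn as a stereocentre. Both levels are run on one set of geometries, from B3LYP-D3(BJ)/def2-SVP; the comparison is of electronic energies in the gas phase; reaction energies are differences between the separate, relaxed molecules of the two sides. The reaction energy of this step is -43.6 kcal/mol at B3LYP-D3(BJ)/def2-SVP, -36.4 kcal/mol at B3LYP-D3(BJ)/def2-TZVP, a shift of +7.2 kcal/mol. Among the 648 steps counted for this class, the median shift is +6.6 kcal/mol, with eight of ten between +4.2 kcal/mol and +7.8 kcal/mol; among those counted, this step lies inside that span. As to a further step of the class, its reaction energy at B3LYP-D3(BJ)/def2-SVP plus 6.6 kcal/mol stands for the one at B3LYP-D3(BJ)/def2-TZVP, with a margin of 2.4 kcal/mol, as far as that span reaches from the median; that margin is on the change of level alone. Applied to this step, the rule turns -43.6 kcal/mol into -37.0 kcal/mol (plus 6.6 kcal/mol), where B3LYP-D3(BJ)/def2-TZVP gives -36.4 kcal/mol, a gap of 0.6 kcal/mol, inside the margin.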